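`CC(C)[C:3](C)=[C:6]=O.C[CH:8]=[O:2]`

Two new bonds are needed: C3-C8 forms and C6-O2 forms, while C3-C6 drops to a single bond and C8-O2 drops to a single bond. The whole change is written `CC(C)[C:3](C)=[C:6]=O.C[CH:8]=[O:2]>>CC(C)[C@@:3]1(C)[C:6](=O)[O:2][C@@H:8]1C`. One of the two molecules is the ketene `C[C:3](=[C:6]=O)C(C)C`, in which a chain of two adjacent double bonds runs from C3 through C6 to an oxygen atom. C6 is the central carbon of this chain; it carries that oxygen and no further group. C3 is the end carbon, and it bears a methyl group and an isopropyl group, with no hydrogen on it. The other molecule is acetaldehyde, `C[CH:8]=[O:2]`, with C8 as its carbonyl carbon and O2 as its carbonyl oxygen. C8 bears a methyl group and one hydrogen, and O2 bears no group at all. The product is the beta-lactone `CC(C)[C@@:3]1(C)[C:6](=O)[O:2][C@@H:8]1C`, a cyclic ester with a four-membered ring. Going round this ring, one meets C3, C6, O2 and C8, and then C3 again. O2 is now the ring oxygen, and it links C6 to C8. C6 is the carbonyl carbon of the ester, and the oxygen that it carried in the ketene remains on it as a carbonyl oxygen outside the ring. The methyl group and the isopropyl group stay on C3, which is now a quaternary ring carbon bonded to C6, to C8 and to these two groups. The methyl group and the hydrogen stay on C8, the ring carbon between O2 and C3. The substituted ring carbons C3 and C8 are thus neighbours, and each is a stereocentre as drawn, whereas neither reactant has one. For this reaction's class there is a card, counted over 32 reactions that we computed ourselves; as drawn, each is a [2+2] cycloaddition of a ketene with a carbonyl compound to a beta-lactone, and each has a path that joins its two ends; all of them pair a disubstituted ketene with an aliphatic aldehyde, and vary in the second group, beside methyl, on the ketene's end carbon and in the group on the aldehyde's carbonyl carbon. Energies are electronic energies at ωB97M-V/def2-TZVP//B3LYP-D3(BJ)/def2-SVP in the gas phase; a barrier counts from the separated molecules. The card's median barrier is 22.8 kcal/mol, and eight of ten of its barriers lie between 16.3 kcal/mol and 26.7 kcal/mol. The card's test on itself: each member is left out in turn and given the median of the others; the mean absolute error is 3.5 kcal/mol, and 25% of the estimates lie within two kcal/mol. For this reaction the estimate, the median of the other members, is 22.8 kcal/mol. Computed for this reaction itself, the barrier is 26.5 kcal/mol. This barrier lies inside the span in which eight of ten of the card's barriers lie. The estimate missed by 3.7 kcal/mol, too low; that is about as large as the card's mean error of 3.5 kcal/mol. At the saddle point, C3-C8 measures 2.13 Å to 2.56 Å in eight of ten of the card's reactions, 2.35 Å by the card's estimate and 2.48 Å in the calculation; C6-O2 measures 1.66 Å to 2.14 Å in eight of ten of the card's reactions, 1.85 Å by the card's estimate and 1.70 Å in the calculation. The saddle point is early, judged by how far the bond changes have come.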